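The bonds to make and break in `C[C:7](=O)[O:8]/[CH:2]=[CH:4]\[C:3](c1ccccc1)=[O:9]>>C[C:7](=O)[O:9]/[C:3](c1ccccc1)=[CH:4]\[CH:2]=[O:8]` are both at C7, the carbonyl carbon of the acetyl group: O9-C7 forms and O8-C7 breaks, which carries the acetyl group from O8 over to O9. The reactant is a three-carbon chain with a phenyl ring at one end. C2, at the other end, carries one hydrogen and O8, the oxygen of the acetate. C2 is double-bonded to C4, which carries one hydrogen and stands next to C3. C3 is a ketone carbon, bearing the phenyl ring and doubly bonded to O9. As drawn, O8 and C3 stand on the same side of the double bond between C2 and C4, and three carbons separate the two oxygens. The double bonds shift along the chain: C2-O8 rises to a double bond, C4-C2 drops to a single bond, C3-C4 rises to a double bond and O9-C3 drops to a single bond. New in the product are an aldehyde at C2 and, at C3, an acetate oxygen beside the phenyl ring.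

The numbers of 35 reactions of our own computing, each, as drawn, a 1,5-shift of an acyl group between the two oxygens of an enol ester of a 1,3-dicarbonyl compound, stand together on a card (a summary in numbers, counted over reactions of one class) of this reaction's class; they all start from an enol formate, acetate or other ester formed at the acetyl group of a 1,3-diketone, or an enol acetate formed at the formyl group of a 3-oxoaldehyde; they have 14 to 23 non-hydrogen atoms in all. Measured from the minimum at the reactant end of the path, every barrier here is an electronic energy at ωB97M-V/def2-TZVP//B3LYP-D3(BJ)/def2-SVP in the gas phase. Eight of ten barriers of the card lie between 12.4 kcal/mol and 16.6 kcal/mol; the median is 14.5 kcal/mol. As an estimate for a member left out, the median of the others has a mean absolute error of 1.1 kcal/mol; for 77% of the members it lies within two kcal/mol. The card's estimate for this reaction, made without it, comes to 14.5 kcal/mol. 14.4 kcal/mol is the barrier from this reaction's own calculation. This reaction's barrier falls inside the span of eight of ten of the card's barriers. Estimate and calculation lie 0.1 kcal/mol apart, the estimate too high; on the mean the card errs by 1.1 kcal/mol, so this miss is the smaller. At the saddle point, O9-C7 measures 1.67 Å to 1.78 Å in eight of ten of the card's reactions, 1.75 Å by the card's estimate and 1.76 Å in the calculation; O8-C7 measures 1.68 Å to 1.80 Å in eight of ten of the card's reactions, 1.76 Å by the card's estimate and 1.76 Å in the calculation.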